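A cyano group that walks: that is what the forecaster thought on seeing `N#[C:1][CH2:5]/[N:2]=[N:3]/N` beside `N#[C:1][N:3](N)[N:2]=[CH2:5]`. I keep the map in front of me. C1 is the cyano carbon. It sits on the methylene carbon C5. C5 is bonded to N2, N2 is doubly bonded to N3, and N3 carries the amino group. In the product C1 sits on N3. C5-C1 breaks. N3-C1 forms. As drawn, C5-N2 rises to a double bond and N3-N2 drops to a single bond. The reacting atoms C1, C5, N2 and N3 close a ring of four at the transition state.

Now the forecaster's argument, before any number. The forecaster reasoned that the amino lone pair would push density onto N3 and make that nitrogen the attacking end, but the premise is mistaken: that lone pair pushes pi density onto the far nitrogen, N2. It thought the cyano carbon should be the electrophilic partner. The forecaster pictured the cyano carbon bridging both ends of the chain through its in-plane pi system, so the migrating group should be mobile. On the cost, the forecaster argued that a carbon-carbon bond would be given up with only partial repayment from the new bond to nitrogen. It expected the amino and cyano groups to take something off that cost. For the geometry, the forecaster pictured C1 bound partially to both ends, so the saddle point should be central. The forecaster guessed that the breaking bond would be the longer of the two partial bonds, because it thought bonds from carbon to nitrogen should be shorter by nature.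

I go to the geometry. I start with the bond that forms. The optimised saddle point has N3-C1 at 1.52 Å at the transition state, and the path ends with N3-C1 at 1.34 Å at the product end of the path. On this distance, the blind forecast of 1.95 Å for N3-C1 at the transition state is 0.43 Å longer than the calculated value. Then the bond that breaks. It starts as C5-C1 at 1.47 Å at the reactant end of the path and the saddle point shows C5-C1 at 1.94 Å at the transition state. The forecast of 2.05 Å for C5-C1 is 0.11 Å longer than the calculated value and counts as a hit.

What moves at the top? The structure has a single imaginary frequency of 707i cm-1. Within that mode, of the stretching of the two forming and breaking bonds in the imaginary mode, C5-C1 makes up 78%.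

Next question: how far has each bond come? A convention is needed here: the bond orders are of Wiberg's kind, in the IAO basis and the charges are IAO charges, at B3LYP-D3(BJ)/def2-SVP. In the calculation, N3-C1 has covered 71% of the way to its product bond order at the transition state. For the other bond, C5-C1 has covered 54% of the way to its product bond order. And on average the two forming and breaking bonds stand at 62% of their change in bond order. The chain itself shows a bond order of 1.29 for C5-N2 and a bond order of 1.46 for N3-N2. As for the course of the path, along the path the bonds change in one stage. Where the saddle point stands on that path: the blind forecast that the transition state would be central does not hold: the saddle point is late.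

Energy is what remains. I fix the terms: the level is ωB97M-V/def2-TZVP//B3LYP-D3(BJ)/def2-SVP in the gas phase and the energies are given in electronic energy, unless something else is named; a barrier is counted from the minimum at the reactant end of the path. The two ends of the path are separated by a 22.8 kcal/mol reaction energy in electronic energy between the minima at the two ends of the path at ωB97M-V/def2-TZVP//B3LYP-D3(BJ)/def2-SVP in the gas phase. The climb comes out as a 76.7 kcal/mol barrier in electronic energy above the minimum at the reactant end of the path at ωB97M-V/def2-TZVP//B3LYP-D3(BJ)/def2-SVP in the gas phase. For the height, the blind forecast of 35.0 kcal/mol for the barrier in electronic energy above the minimum at the reactant end of the path at ωB97M-V/def2-TZVP//B3LYP-D3(BJ)/def2-SVP in the gas phase lies 41.7 kcal/mol under the calculated value.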